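The question is which bonds are made and broken in the step `N#C[C@H](CO)[NH:1][CH3:9]>>N#C[C@H](CO)[NH2+:1][CH2-:9]`, and where its barrier stands among those of its class. The steps of one class all share one pattern of changing bonds between the same elements; in this step a hydrogen-nitrogen bond forms and a carbon-hydrogen bond breaks; the members are steps that start from one molecule, taken from two public data sets and computed anew. In the steps of one class the same bonds change and the same ones share an atom; the members have at most 9 non-hydrogen atoms.

N1-H9 has to form and C9-H9 has to break. The reactant, `[CH3:9][NH:1][C@H](C#N)CO`, is a neutral secondary amine in which N1 bears one hydrogen, the methyl carbon C9 and a stereocentre carbon. That stereocentre carbon carries one hydrogen, a cyano group and a hydroxymethyl group. H9 is one of the three hydrogens on C9. C9 is bonded directly to N1, so H9 passes from one atom to its neighbour. The three reacting atoms are N1, C9 and H9, and no other atom lies between N1 and C9. The step has one molecule at each end, with no partner and no atom gained or lost. In the product, `[CH2-:9][NH2+:1][C@H](C#N)CO`, N1 bears two hydrogens and a formal positive charge, and the adjacent C9 bears two hydrogens and a formal negative charge. The two formal charges cancel, and the molecule is neutral overall, as the reactant is.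

The geometries come from B3LYP-D3(BJ)/def2-SVP; the barriers, electronic energies in the gas phase, count from the minimum at the reactant end of the path. -0.9 kcal/mol: by so much this step's barrier moves from M06-2X/def2-TZVP, 88.5 kcal/mol, to ωB97M-V/def2-TZVP, 87.6 kcal/mol. Among the 223 steps of its class computed alike the median move is -1.2 kcal/mol; between -2.5 kcal/mol and 0.0 kcal/mol lie eight of ten: this step lies inside that span. Here the allowance outweighs the class's median move, -1.2 kcal/mol; take the barrier at M06-2X/def2-TZVP of a next step computed alike and add the median of its class; the barrier at ωB97M-V/def2-TZVP should lie within 1.3 kcal/mol of that: the sum lay that near in eight of ten or more of the steps counted. With nothing added this step's barriers at M06-2X/def2-TZVP and at ωB97M-V/def2-TZVP lie 0.9 kcal/mol apart; the class's median added gives a sum of 87.3 kcal/mol, 0.3 kcal/mol away: within the allowance. This step is one of the 223 steps counted.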